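`C/[N+:8]([CH2-:7])=[CH:3]/C#N.C[C:4]#[CH:6]>>C[N:8]1[CH2:7][C:4](C)=[CH:6][C@@H:3]1C#N` and `C/[N+:8]([CH2-:7])=[CH:3]/C#N.N#C[C:4]#[CH:6]>>C[N:8]1[CH2:7][C:4](C#N)=[CH:6][C@H:3]1C#N`.

One class holds both reactions shown: taken from left to right as drawn, either one is a 1,3-dipolar cycloaddition of an azomethine ylide to an alkyne.

One swap separates the two: the methyl member has a methyl group on C4, the cyano member a cyano group on C4. Left-hand side, both members: the same azomethine ylide, in which N8 carries a methyl group, a formal positive charge and a double bond to C3, C3 carries a cyano group and a hydrogen, and C7 is a methylene end with a formal negative charge. Beside it stands the alkyne, C4 triple-bonded to C6, with a hydrogen on C6 and the varied group on C4. Right-hand side, both members: one neutral molecule with a five-membered ring of N8, C7, C4, C6 and C3. Two bonds form, C3-C6 and C7-C4. C6-C4 is triple on the left and double on the right. The double bond at N8 is gone as well: N8 and C3 are singly bonded in the ring. Both formal charges are gone too. The varied group sits on C4, an atom whose bonds change, on both sides: on the alkyne carbon next to C6 on the left, on a ring carbon between C7 and C6 on the right.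

Neither the kind of energy nor the level changes: each number is an electronic reaction energy at B3LYP-D3(BJ)/def2-SVP; a reaction energy is, for both members, the difference between the separate, relaxed molecules of the two sides, left-hand side subtracted from right-hand side; lower means further towards the negative; at 1.0 kcal/mol or less apart, two reaction energies are too close to call; in the solvent model no structure is relaxed again: reactants and products stand as optimised in the gas phase.

In the gas phase the methyl member shows a reaction energy of -72.2 kcal/mol, the cyano member one of -72.2 kcal/mol: to the tenth the two values agree, too close to call.

In a conductor-like polarizable continuum model of toluene the reaction energy of the methyl member is -68.8 kcal/mol and that of the cyano member -70.0 kcal/mol: the cyano member is lower in reaction energy by 1.2 kcal/mol.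

The cyano member's reaction energy less the methyl member's equals the energy of an exchange on paper, in which the cyano member's reaction runs forwards and the methyl member's backwards.

On going from the gas phase to the conductor-like model of toluene the reaction energy of the methyl member shifts by +3.4 kcal/mol, the one of the cyano member by +2.2 kcal/mol: the difference goes from 0.0 kcal/mol to -1.2 kcal/mol, a change of 1.2 kcal/mol.

In this class, where 545 pairs of 374 reactions are counted, a pair's difference changes by a median of 0.4 kcal/mol, against 2.3 kcal/mol for a reaction energy alone, both as sizes; in eight pairs out of ten the change is 0.8 kcal/mol or less; ranking is possible in the gas phase for 468 pairs: in the conductor-like model of toluene the ranking comes out the same in 462, opposite in none, too close to call in 6; this pair is one of the pairs counted for the class.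

In the case of one more pair from this class, take the difference in the conductor-like model of toluene to be its value in the gas phase: within 0.8 kcal/mol of that value eight times out of ten; in 462 of the 468 ranked pairs the lower member stays the same; single reaction energies are shifted at least twice as much, 2.3 kcal/mol against 0.4 kcal/mol in the median; what is measured is the change of medium, not the error of the continuum model.

This pair: a change of 1.2 kcal/mol in the difference, outside the 0.8 kcal/mol that covers eight pairs in ten; in the gas phase no lower member can be named, while in the conductor-like model of toluene the cyano member lies lower.

How often such an estimate holds was counted on some computed cases of the class; for further cases it may hold less often.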